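Student: This step has one saddle point. Which number is "the barrier"?

Tutor: Two bonds change in `c1c2c([n:9]cn1)n(c(=O)c(c2O)CCCC)-c1ccccc1.C[CH2:2][Br:7]>>c12[n+:9]([CH2:2]C)cncc1c(c(CCCC)c(n2-c1ccccc1)=O)O.[Br-:7]`: N9-C2 forms and C2-Br7 breaks. As drawn, the step is a halide displacement at carbon by a pyridine-type ring nitrogen. In the substrate N9 is a ring nitrogen bearing no substituent and no charge; in the product N9 bears the ethyl group and a formal positive charge, and the bromine stands alone as bromide.

Two molecules react here, and one saddle point can carry several numbers, all correct. Three things stay open. How high is it? In which kind of energy? Counted from what?

For a first answer, barriers count from the separated molecules, as gas-phase electronic energy, unless noted. The energies and geometries were obtained with a neural network potential named OrbMol v2. In those terms the step has a barrier of 35.8 kcal/mol in electronic energy above the separated molecules. The barrier is that of a single starting conformer.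

Now leave the bare electronic energy for free energy, the next kind that the calculation offers. The free energy here treats low modes after Grimme: each vibration's entropy lies between that of a harmonic oscillator and that of a free rotor, and the softer the vibration, the closer to the rotor, while zero-point energy and enthalpy stay harmonic. The same saddle point then carries a barrier of 49.8 kcal/mol in free energy (1 atm, 298 K, low modes treated after Grimme) above the separate molecules. The barrier from the separate molecules climbs by 14.0 kcal/mol once free energy replaces electronic energy.

That leaves the zero of the count. The two partners also form a pair of their own on the reactant side, and that pair gives a second place to count from. How high is the saddle point above it? Here this step shows a barrier of 41.6 kcal/mol in electronic energy above the complex of the two partners. The electronic barrier is 5.8 kcal/mol higher from the partners' complex than from the separated molecules. The saddle point also carries a barrier of 43.1 kcal/mol in free energy above the two partners' complex. The potential imitates ωB97M-V/def2-TZVPD.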